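The forecaster could see the structures, the bonds that change, the level and the medium. It could see no energy, no length and no bond order from the calculation. Its starting point was the reaction as drawn, `C=CCC[CH2:7][C:4](O)(O)[OH:6]>>O[C:4](O)=[O:6].C=CCC[CH3:7]`.

What do the structures themselves say? On the left, C4 bears three hydroxyl groups, one of them O6-H6, and it also bears the chain through C7. That chain ends in a carbon-carbon double bond. On the right, the former H6 sits on C7, C4 keeps its three oxygens, and the C4-C7 bond is gone. So H6 moves from O6 to C7 while C4-O6 rises to a double bond. At the transition state the reacting atoms C4, O6, H6 and C7 form a ring of four atoms.

How high should the barrier be? The forecaster reasoned that a ring of four atoms would be costly because the hydrogen would have to move between two centres held close together. It expected poor orbital alignment in that ring. It also reasoned that the oxygen substituents on C4 would ease the cleavage compared with a plain alkyl-alkyl cleavage. The forecaster reasoned its way to one figure by weighing the cost of the ring against that help.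

How stretched should the bonds be, and what should the transition state look like? The forecaster expected C4-C7 to be clearly elongated at the transition state. It expected C7-H6 to be partly made, longer than a normal carbon-hydrogen bond yet within bonding range. The forecaster pictured the carbon-carbon bond as mostly broken and the hydrogen as roughly midway in its transfer. It concluded that the transition state should be central overall.

The first question goes to the calculation now: how high is the barrier? What follows is electronic energy at ωB97M-V/def2-TZVP on geometries from B3LYP-D3(BJ)/def2-SVP in the gas phase wherever nothing else is named, with each barrier counted from the minimum at the reactant end of the path. For the passage through the ring of four atoms, the calculation finds a barrier in electronic energy above the minimum at the reactant end of the path at ωB97M-V/def2-TZVP//B3LYP-D3(BJ)/def2-SVP in the gas phase that comes to 77.5 kcal/mol. The blind forecast of 60.0 kcal/mol for the barrier in electronic energy above the minimum at the reactant end of the path at ωB97M-V/def2-TZVP//B3LYP-D3(BJ)/def2-SVP in the gas phase was 17.5 kcal/mol too low. The step as a whole comes with a reaction energy of -10.8 kcal/mol in electronic energy between the minima at the two ends of the path at ωB97M-V/def2-TZVP//B3LYP-D3(BJ)/def2-SVP in the gas phase. The path has a single stage.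

What do the bonds measure? The path opens with C4-C7 measuring 1.53 Å at the reactant end of the path, and the optimised structure of the transition state has C4-C7 measuring 2.23 Å at the transition state. The forecast of 2.10 Å for C4-C7 was 0.13 Å too short, which counts as a hit.

The bond that the hydrogen is heading for comes next. The path closes with C7-H6 measuring 1.10 Å at the product end of the path, and the transition state has C7-H6 measuring 1.57 Å at the transition state. The forecast of 1.45 Å for C7-H6 was 0.12 Å too short.

The bond that the hydrogen leaves remains. The path sets out with O6-H6 measuring 0.97 Å at the reactant end of the path, and the transition state has O6-H6 measuring 1.15 Å at the transition state.

Where do the charges on the four ring atoms stand? By bond order is meant the Wiberg bond order in the IAO basis, by charge the IAO charge, at B3LYP-D3(BJ)/def2-SVP. The carbon that receives the hydrogen bears a charge of -0.27 e on C7 at the reactant end of the path, then a charge of -0.55 e on C7 at the transition state. The carbon that keeps the oxygens bears a charge of 0.57 e on C4 at the reactant end of the path, then a charge of 0.71 e on C4 at the transition state. The oxygen bears a charge of -0.53 e on O6 at the reactant end of the path, then a charge of -0.58 e on O6 at the transition state. The migrating hydrogen bears a charge of 0.34 e on H6 at the reactant end of the path, then a charge of 0.33 e on H6 at the transition state.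

How far has each bond come, and what does the transition state look like? The structure carries a C7-H6 bond order of 0.28, an O6-H6 bond order of 0.44 and a C4-C7 bond order of 0.29. Alongside these stands a C4-O6 bond order of 1.16. Of the two bonds that break, the bond order of C4-C7 at the transition state, 0.29, is smaller than that of O6-H6, 0.44. In terms of progress, C7-H6 has made 29% of its change in bond order at the transition state. Likewise, O6-H6 has made 49% of its change in bond order. For the bond to the chain, C4-C7 has made 70% of its change in bond order. At the transition state, C4-C7 is further along than C7-H6. On average the three forming and breaking bonds stand at 49% of their change in bond order at the transition state. The blind forecast that the transition state would be central holds: this is a central transition state.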